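The question is how high the barrier of the step `C[CH:9]([CH3:7])[S@@:3](C)=[N:4]C(=O)c1cccc(Cl)c1>>C[CH:9]=[CH2:7].C[S:3][NH:4]C(=O)c1cccc(Cl)c1` stands and what its transition state looks like. The forecaster could see the structures, the bonds that change, the level and the medium, and it could see no number of the calculation: no length, no bond order, no energy. The step drawn here, read from left to right, is a syn elimination of a sulfilimine over five centres, the nitrogen taking the beta hydrogen, giving an alkene and a sulfenamide.

The structures can be read as follows. S3 carries a methyl group, the isopropyl carbon C9 and a double bond to N4. N4 carries an acyl group with a chlorinated aryl ring. H7 stands on C7, one of the two methyl carbons of the isopropyl group. In the drawn change H7-N4 forms, H7-C7 breaks, C9-S3 breaks, S3-N4 drops to a single bond and C7-C9 rises to a double bond. C7 and C9 leave as propene, while S3 keeps its methyl group and N4 keeps its acyl group in the second product.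

The forecaster pictured N4 reaching back to take H7 from C7 in one cyclic motion. The forecaster argued that the carbonyl group and the chlorinated ring should drain the lone pair of N4 and raise the barrier somewhat. It reasoned that nitrogen should still accept a proton more willingly than a sulfoxide oxygen. The forecaster thought that the extra alkyl group on the secondary carbon C9 should stabilise the cleavage of C9-S3. The forecaster expected a barrier somewhat below that of the typical sulfoxide case. The forecaster expected H7 to stand roughly midway between C7 and N4. It concluded that a transfer about midway done should make the transition state central.

Now the calculation. The optimised saddle point has a single imaginary frequency of 832i cm-1. How long are the bonds to the moving hydrogen there? The carbon end of the transfer begins with H7-C7 at 1.10 Å at the reactant end of the path and reaches H7-C7 at 1.28 Å at the transition state. The forecast of 1.38 Å for H7-C7 was 0.10 Å too long, which counts as a hit. The nitrogen end of the path closes with H7-N4 at 1.02 Å at the product end of the path, and the saddle point has H7-N4 at 1.42 Å at the transition state. The forecast of 1.32 Å for H7-N4 was 0.10 Å too short, which counts as a hit. The sulfur end goes from C9-S3 at 1.85 Å at the reactant end of the path to C9-S3 at 2.45 Å at the transition state. The optimised structure also shows an angle H7-C7-C9-S3 of -8° at the transition state.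

How is the motion over the saddle point shared out? Of the stretching of the three forming and breaking bonds in the imaginary mode, H7-N4 makes up 56%, and of the stretching of the three forming and breaking bonds in the imaginary mode, H7-C7 makes up 43%. Of the stretching of the three forming and breaking bonds in the imaginary mode, C9-S3 makes up 1%.

Next comes the energy of the step. Unless the sentence names something else, read every energy as electronic energy at ωB97M-V/def2-TZVP on geometries from B3LYP-D3(BJ)/def2-SVP in the gas phase and every barrier as measured from the minimum at the reactant end of the path. One set of structures, the saddle point and the minima on both sides as optimised at B3LYP-D3(BJ)/def2-SVP, gives a barrier in electronic energy above the minimum at the reactant end of the path in the gas phase of 22.9 kcal/mol at B3LYP-D3(BJ)/def2-SVP, 33.0 kcal/mol at M06-2X/def2-TZVP, 25.3 kcal/mol at PBE0-D3(BJ)/def2-SVP, 32.8 kcal/mol at ωB97X-D/def2-TZVP and 34.4 kcal/mol at ωB97M-V/def2-TZVP. The blind forecast of 27.0 kcal/mol for the barrier in electronic energy above the minimum at the reactant end of the path at ωB97M-V/def2-TZVP//B3LYP-D3(BJ)/def2-SVP in the gas phase was 7.4 kcal/mol too low. For the step as a whole the computed value is a reaction energy of -1.2 kcal/mol between the minima at the two ends of the path, in electronic energy at ωB97M-V/def2-TZVP//B3LYP-D3(BJ)/def2-SVP in the gas phase.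

The last question is where on the path the transition state stands. By bond order is meant the Wiberg bond order in the IAO basis, by charge the IAO charge, at B3LYP-D3(BJ)/def2-SVP. The saddle point carries an H7-N4 bond order of 0.35 at the transition state and an H7-C7 bond order of 0.54. Beside these stand a C9-S3 bond order of 0.41 and a C7-C9 bond order of 1.34. At sulfur and nitrogen the electrons shift as well: the reactant has S3 with a charge of 0.86 e at the reactant end of the path and the saddle point S3 with a charge of 0.50 e at the transition state. For the other atom of that pair the values are N4 with a charge of -0.69 e at the reactant end of the path and N4 with a charge of -0.55 e at the transition state. H7-N4 has covered 40% of the way to its product bond order, and H7-C7 has covered 43% of the way to its product bond order. C9-S3 has covered 55% of the way to its product bond order. At the transition state, H7-C7 and H7-N4 are about equally far along, and along the path H7-C7 and H7-N4 change together. Along the path the bonds change in one stage. The three forming and breaking bonds have made 46% of their change in bond order on average at the transition state, with a synchronicity of 0.91 at the transition state. The blind forecast that the transition state would be central holds: this is a central transition state.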